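Look at the groups on the reacting atoms in `[N-:4]=[N+:9]=[O:3].CC[C:7](C(=O)OC)=[CH2:2]>>CC[C@:7]1(C(=O)OC)[O:3][N:9]=[N:4][CH2:2]1`: C7 carries an ethyl group and a methyl ester group, and C2, the other end of the double bond, carries two hydrogens. The step drawn here, read from left to right, is a 1,3-dipolar cycloaddition of nitrous oxide to an alkene.

What does each molecule bring? Nitrous oxide, `[N-:4]=[N+:9]=[O:3]`, is a chain of three atoms: N4 at one end, N9 in the middle, O3 at the other end. As drawn, N4 bears a formal negative charge, N9 a formal positive charge, and O3 is formally neutral. Neither end of the chain bears a substituent. The alkene, `[CH2:2]=[C:7](CC)C(=O)OC`, has its double bond between C7 and C2. C7 is the substituted end: the ethyl group is bonded to it through a methylene carbon, and the ester group through its carbonyl carbon. C2 is a plain methylene end.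

Which bonds change? Two bonds form, O3-C7 and N4-C2, and each links one end of the nitrous oxide chain to one end of the alkene. You can read the direction straight off the labels: oxygen goes to the substituted carbon, C7, and the terminal nitrogen goes to the methylene carbon, C2. O3-N9 drops to a single bond, and C7-C2 drops to a single bond. N4 and N9 are joined by a double bond in the drawings on both sides.

What comes out? The product, `CC[C@@:7]1(C(=O)OC)[CH2:2][N:4]=[N:9][O:3]1`, has a ring of five atoms, running C7, O3, N9, N4, C2 and back to C7, and its drawing carries no formal charges. C7 now has four different partners: O3, C2, the ethyl group and the ester group. The drawing gives this carbon a defined configuration. C2 holds N4, C7 and its two hydrogens. The ethyl and ester groups keep all their own bonds from left to right.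

At the saddle point, the reacting atoms form a ring of five atoms.

Energies are electronic, at B3LYP-D3(BJ)/def2-SVP in the gas phase, counted from the complex of the two partners; how far a bond has come means the share made of its change in Wiberg bond order between the path's two ends. 26.9 kcal/mol is the barrier, -0.7 kcal/mol the reaction energy. At the saddle point O3-C7 measures 2.15 Å (bond order 0.28) and N4-C2 measures 1.93 Å (bond order 0.49). The 71 steps of its class, computed alike, have a median of 42% for how far the two forming bonds have come at the saddle point, and eight of ten lie between 39% and 46%; here it is 40% on the mean: this step lies at the lower edge of that span, within a point of its end. Of these steps the half with a reaction energy of +0.9 kcal/mol or under has its saddle points at a median of 40%, the other half at 44%: in this class the bonds have come less far at the saddle points of the steps with the lower reaction energies; this step is of the half with the lower reaction energies. From class to class: of the 87 classes computed alike, the third whose median reaction energies are the most downhill (-107.9 kcal/mol to -31.5 kcal/mol) has its classes' saddle points at a median of 27%, the middle third 39%, the third at the uphill end (-9.5 kcal/mol to +39.7 kcal/mol) 51%; this step's class, at +0.9 kcal/mol, is of the last third; for related steps textbooks know this direction, the more downhill the earlier the saddle point, as the Hammond postulate. Eight of ten or more of the steps of this step's class keep within 4 points of its median; allow for as much on a next step of the class; less far the lower that next step's reaction energy. At the more reliable ωB97M-V/def2-TZVP the median reaction energy for this step's class would be about -5 kcal/mol in place of +0.9 kcal/mol, so over half of the steps counted for it are downhill, not uphill.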